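As the three-carbon chain moves from oxygen to sulfur, which changes first along the path: the carbon-oxygen bond that breaks or the carbon-sulfur bond that forms? The step is drawn as `CS[C:3](=[S:7])[O:6][CH2:5]/[CH:9]=[CH:2]/OC(C)C>>CS[C:3]([S:7][C@H:2](OC(C)C)[CH:9]=[CH2:5])=[O:6]`. The step drawn here, read from left to right, is a [3,3] rearrangement of an O-allylic thiono compound to the S-allylic thiolo compound, drawn as one step. Read from the structures, S7-C2 forms and O6-C5 breaks. In the same step, C3-O6 rises to a double bond and S7-C3 drops to a single bond. Along the chain, C5-C9 rises to a double bond and C9-C2 drops to a single bond. C3 carries a methylthio group on both sides of the arrow. C2 carries an isopropoxy group, so the new bond to sulfur ends on the carbon that bears this group. C5 starts as a methylene end joined to O6 and finishes as the terminal carbon of a vinyl group.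

At the saddle point, the reacting atoms form a ring of six atoms in a boat shape, and the calculation finds a single imaginary frequency of 200i cm-1. How long are the two bonds there? The optimised structure has lengths of 2.88 Å for S7-C2 and 2.07 Å for O6-C5 at the transition state. For comparison, the path starts with O6-C5 measuring 1.47 Å at the reactant end of the path and ends with S7-C2 measuring 1.89 Å at the product end of the path.

How far has each bond come? Here, by bond order is meant the Wiberg bond order in the IAO basis, by charge the IAO charge, at B3LYP-D3(BJ)/def2-SVP. S7-C2 has covered 17% of the way to its product bond order at the transition state, and O6-C5 has covered 67% of the way to its product bond order. At the transition state, S7-C2 is less advanced than O6-C5. The motion across the saddle point carries the same question, and O6-C5 makes up 86% of the stretching of the two forming and breaking bonds in the imaginary mode. Along the chain, the saddle point has a C5-C9 bond order of 1.49 at the transition state beside a C9-C2 bond order of 1.38. Along the path O6-C5 changes before S7-C2, and along the path the bonds change in one stage. On average the two forming and breaking bonds stand at 42% of their change in bond order at the transition state, and this is a central transition state.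

What happens to the charges on the two atoms that exchange the chain? The oxygen passes from a charge of -0.30 e on O6 at the reactant end of the path to a charge of -0.42 e on O6 at the transition state. The sulfur passes from a charge of -0.22 e on S7 at the reactant end of the path to a charge of -0.33 e on S7 at the transition state.

How high is the climb to this structure, and where does the step end? Energies are given in electronic energy at ωB97M-V/def2-TZVP//B3LYP-D3(BJ)/def2-SVP in the gas phase and a barrier is counted from the minimum at the reactant end of the path, unless something else is named. The step has a 21.3 kcal/mol barrier in electronic energy above the minimum at the reactant end of the path at ωB97M-V/def2-TZVP//B3LYP-D3(BJ)/def2-SVP in the gas phase. It ends with a reaction energy of -5.7 kcal/mol in electronic energy between the minima at the two ends of the path at ωB97M-V/def2-TZVP//B3LYP-D3(BJ)/def2-SVP in the gas phase.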